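In the step `CS[C:2](=[S:9])[O:6][c:5]1cccc(COC(C)=O)c1>>CS[C:2]([S:9][c:5]1cccc(COC(C)=O)c1)=[O:6]`, which bonds change between which atoms, what does the barrier come to in two kinds of calculation, and what allowance belongs to a next step of the class?

The bond to be made is C5-S9, and the bond to be broken is C5-O6. The step drawn here, read from left to right, is a 1,3 shift of an aryl group from oxygen to sulfur in O-aryl thiono compounds.

The reactant is a benzene ring with two substituents standing meta to each other. The ring carbon C5 carries O6, the oxygen that links the ring to the thiocarbonyl carbon C2, and both ring neighbours of C5 bear a hydrogen. C2 has three neighbours: O6 by a single bond, S9 by a double bond, and the sulfur of a methylthio group by a single bond. S9 is terminal, bonded to C2 alone, while O6 has the two neighbours C5 and C2. The four atoms C5, O6, C2 and S9 thus form an open chain, with C5 at one end and S9 at the other. The second ring substituent is an acetoxymethyl group: a methylene carbon on the ring, bonded to the oxygen of an acetate ester.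

In the product `CS[C:2](=[O:6])[S:9][c:5]1cccc(COC(C)=O)c1`, C5 bears S9 in place of O6, and S9 links the ring to C2. C2-S9 drops to a single bond and O6-C2 rises to a double bond. O6 is now a terminal carbonyl oxygen, on a carbon bonded to two sulfur atoms.

Geometries from B3LYP-D3(BJ)/def2-SVP; on them electronic energies in the gas phase, barriers from the reactant at its lowest located minimum. At B3LYP-D3(BJ)/def2-SVP this step's barrier is 40.8 kcal/mol, at B3LYP-D3(BJ)/def2-TZVP 37.9 kcal/mol: a move by -2.9 kcal/mol. That move has a median of -2.3 kcal/mol in its class (253 steps computed alike) and runs from -2.5 kcal/mol to -1.9 kcal/mol in eight of ten: this step lies under the lower end of that span. The B3LYP-D3(BJ)/def2-TZVP barrier of a next step computed alike is estimated from its B3LYP-D3(BJ)/def2-SVP barrier by adding the class's median, and 0.4 kcal/mol is the allowance: no fewer than eight of ten counted steps lay within the allowance. This step's own barriers, 40.8 kcal/mol at B3LYP-D3(BJ)/def2-SVP and 37.9 kcal/mol at B3LYP-D3(BJ)/def2-TZVP, differ by 2.9 kcal/mol; adding the median gives 38.5 kcal/mol and leaves 0.6 kcal/mol: outside the allowance. The 253 steps counted include this step.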